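In `O=C(C(F)(F)F)[C:5]1=[CH:8][CH:9]=[CH:1][CH2:7][S:3]1>>O=C(C(F)(F)F)[C:5](/[CH:8]=[CH:9]\[CH:1]=[CH2:7])=[S:3]` the one bond that has to break is S3-C7. S3-C5 rises to a double bond, C9-C8 rises to a double bond, and C7-C1 rises to a double bond. The step drawn here, read from left to right, is a six-electron ring opening of a 2H-thiopyran, in which the bond from sulfur to the saturated ring carbon breaks, to an open-chain thiocarbonyl compound with a cis middle double bond. The reactant `O=C([C:5]1=[CH:8][CH:9]=[CH:1][CH2:7][S:3]1)C(F)(F)F` is a six-membered ring of one sulfur and five carbons, running S3, C5, C8, C9, C1, C7 and back to S3. C5 and C8 share one ring double bond, C9 and C1 share the other, and a single bond joins C8 to C9. C7 is the saturated ring carbon, a methylene group between S3 and C1. C5 carries the trifluoroacetyl group, attached through its carbonyl carbon, while C8, C9 and C1 each bear one hydrogen. The product `[CH2:7]=[CH:1]/[CH:9]=[CH:8]\[C:5](=[S:3])C(=O)C(F)(F)F` is an open chain: C8-C5 drops to a single bond, and C1-C9 drops to a single bond. S3 is now a terminal thiocarbonyl sulfur on C5, and C7 is a methylene end on C1. Barriers from the reactant at its lowest located minimum, in electronic energy, in the gas phase, on geometries optimised at B3LYP-D3(BJ)/def2-SVP. From B3LYP/def2-SVP to B3LYP-D3(BJ)/def2-SVP this step's barrier goes from 27.8 kcal/mol to 27.7 kcal/mol: by -0.1 kcal/mol. The median move among 290 steps of its class computed alike is +0.1 kcal/mol; the middle eight tenths reach from -0.1 kcal/mol to +0.5 kcal/mol: this step lies at the lower edge of that span. The class's median move, +0.1 kcal/mol, is slight, and the allowance is what counts; the class's median added to the barrier at B3LYP/def2-SVP estimates the barrier at B3LYP-D3(BJ)/def2-SVP for a next step computed alike, 0.4 kcal/mol being the allowance: eight of ten or more of the steps counted came within the allowance. Before anything is added, this step's two barriers stand 0.1 kcal/mol apart; adding the median gives 27.9 kcal/mol and leaves 0.2 kcal/mol: within the allowance; for this one step adding the median widens the miss. This step is one of the 290 steps counted.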